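Start at the reactant end of the path, with two separate molecules and every bond as drawn: `C/[CH:7]=[N+:2](/C)[O-:3].CC[N:9]=[C:6]=[S:8]>>CC/[N:9]=[C:6]1/[O:3][N:2](C)[C@H:7](C)[S:8]1`. The step drawn here, read from left to right, is a 1,3-dipolar cycloaddition of a nitrone to an isothiocyanate. This way round at the carbon-sulfur double bond is one of several ways in which these two partners could add: at either double bond of the isothiocyanate group, and either way round at each; calculation alone does not settle which way such partners take in an experiment.

Take nothing beyond the drawing for now. In the left-hand molecule, C7 carries a methyl group and a hydrogen and is double-bonded to N2. N2 bears a methyl group and the positive charge, and O3, bonded to N2, bears the negative charge. In the second molecule, C6 stands between N9, which carries the ethyl group, and S8, with a double bond to each. On the right of the arrow, two bonds have formed, C7-S8 and O3-C6, and the atoms C6, O3, N2, C7 and S8 make up a five-membered ring. C7-N2 drops to a single bond, and so does S8-C6. N9 and its ethyl group stand outside the ring.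

A drawing gives two ends and no path between them, so the numbers need their terms stated. For all that comes, energies are given in electronic energy at B3LYP-D3(BJ)/def2-SVP in the gas phase and a barrier is counted from the complex of the two partners, unless something else is named. Likewise, the charges are IAO charges and the bond orders are of Wiberg's kind, in the IAO basis.

How far apart are C7 and S8, and O3 and C6, near the start of the stretch in which the bonds change? 1% into the stretch of the path in which the bonds change, the electronic energy at B3LYP-D3(BJ)/def2-SVP in the gas phase stands at 14.3 kcal/mol above the complex of the two partners; C7-S8 is 3.14 Å long (bond order 0.03), O3-C6 is 2.43 Å long (0.08).

How high is the barrier that stands in the way? The climb comes out as a barrier of 20.1 kcal/mol at B3LYP-D3(BJ)/def2-SVP in the gas phase, in electronic energy, above the complex of the two partners. Beside it stands a barrier of 18.1 kcal/mol at ωB97M-V/def2-TZVP//B3LYP-D3(BJ)/def2-SVP in the gas phase, in electronic energy, above the complex of the two partners.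

Where on the stretch does the transition state lie? The transition state is reached at 43% of the stretch of the path in which the bonds change.

Is a place on the stretch enough to call it early or late? Early or late is judged here by the bond orders: on average the two forming bonds have come 31% of their way at the transition state (early under 40%, late over 60%), which makes it early; the place on the way, in per cent of the stretch, is a second measure.

At that saddle point, which of the two new bonds has come further? At the transition state, C7-S8 is less advanced than O3-C6.

Do C7-S8 and O3-C6 change together, or one after the other? Along the path O3-C6 changes before C7-S8. For each bond separately, O3-C6 reaches half of its change at 44% of the stretch of the path in which the bonds change, while C7-S8 reaches half of its change at 71% of that stretch. The path has a single stage.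

And how long are C7-S8 and O3-C6 near the far edge of the stretch? 97% into the stretch of the path in which the bonds change, the electronic energy at B3LYP-D3(BJ)/def2-SVP in the gas phase stands at 2.0 kcal/mol above the complex of the two partners; C7-S8 is 2.03 Å long (bond order 0.82), O3-C6 is 1.41 Å long (0.96).

From the point at 97% of that stretch the energy has 4.5 kcal/mol yet to fall to the minimum at the product end of the path. The calculation gives a -2.5 kcal/mol reaction energy at B3LYP-D3(BJ)/def2-SVP in the gas phase, in electronic energy, between the minima at the two ends of the path. This step's reaction energy is better taken from ωB97M-V/def2-TZVP, which on the same geometries gives -10.3 kcal/mol.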